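Let us write the step on the board and take it slowly: `O/[CH:8]=[CH:3]\O[CH:7]=[CH2:9].C=[CH:5]N>>C=[C:5](N)[CH:8](O)[CH:3]1O[CH:7]1[CH3:9]`. On seeing these structures the forecaster thought of far more reorganization than an ordinary pericyclic step would need.

We should name what is drawn. Partner A is `C=[CH:5]N`, which bears H5 and C5, and partner B is `[CH2:9]=[CH:7]O/[CH:3]=[CH:8]\O`, which bears C3, C7, C8 and C9. In partner A, C5 carries the amino group and H5, and it is double-bonded to a methylene end. In partner B, C8 carries the hydroxyl group and is double-bonded to C3. C3 is joined through the ether oxygen to C7, and C7 is double-bonded to the methylene carbon C9. In the product, C3, C7 and that oxygen make a three-membered ring, C9 ends as a methyl group on C7, and C8 links the ring to C5. Three bonds form: C9-H5, C8-C5 and C3-C7. One bond breaks: C5-H5. C3-C8 and C7-C9 each drop to a single bond. The reacting atoms form a ring of six at the transition state: C5, H5, C9, C7, C3 and C8, in that order around.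

Now the forecaster's reasoning. The forecaster reasoned that the moving hydrogen was vinylic and strongly bound to C5. It reasoned that a new three-membered ring would have to be paid for as well. The forecaster concluded that both costs would fall due before much bonding was recovered, so the transition state should sit late. C5-H5 should then be stretched well beyond its normal length, and C9-H5 should already be the shorter of the two. The forecaster judged that epoxide closure and vinylic hydrogen abstraction would both be unfavorable. The forecaster expected the barrier to carry both costs at once.

With that on the board, we turn to the calculation, and we begin with the moving hydrogen on its C5 side. The optimised structures have C5-H5 at 1.10 Å at the reactant end of the path and C5-H5 at 1.27 Å at the transition state. The forecast of 1.45 Å for C5-H5 came out 0.18 Å too long.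

We walk over to the C9 side of the same hydrogen. The saddle point has C9-H5 at 1.49 Å, and the path closes with C9-H5 at 1.10 Å at the product end of the path. The blind forecast of 1.30 Å for C9-H5 at the transition state came out 0.19 Å too short.

Two carbon-carbon bonds are still waiting for us. For the new link between the partners we see C8-C5 at 2.18 Å and C8-C5 at 1.52 Å at the product end of the path. Inside the new ring the computed path gives C3-C7 at 1.66 Å at the transition state and C3-C7 at 1.47 Å at the product end of the path.

Now the energy, which we have kept back until the geometry stood on the board. What follows is electronic energy at ωB97M-V/def2-TZVP on geometries from B3LYP-D3(BJ)/def2-SVP in the gas phase wherever nothing else is named, with each barrier counted from the complex of the two partners. The path has a single stage. For the whole step we find a reaction energy in electronic energy between the minima at the two ends of the path at ωB97M-V/def2-TZVP//B3LYP-D3(BJ)/def2-SVP in the gas phase that comes to -20.3 kcal/mol.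

What does it cost to bring each molecule into its saddle-point shape? The electronic distortion energy of partner B at B3LYP-D3(BJ)/def2-SVP in the gas phase, 66.8 kcal/mol, is larger than that of partner A, 19.1 kcal/mol. Once the attraction between them enters, the 19.1 kcal/mol of electronic energy to distort partner A, the 66.8 kcal/mol of electronic energy to distort partner B and the electronic interaction energy of -31.5 kcal/mol between them add up to the barrier of 54.4 kcal/mol in electronic energy above the separated molecules at B3LYP-D3(BJ)/def2-SVP in the gas phase. The height we are after is a barrier in electronic energy above the complex of the two partners at ωB97M-V/def2-TZVP//B3LYP-D3(BJ)/def2-SVP in the gas phase that comes to 65.9 kcal/mol. The blind forecast of 52.0 kcal/mol for the barrier in electronic energy above the complex of the two partners at ωB97M-V/def2-TZVP//B3LYP-D3(BJ)/def2-SVP in the gas phase came out 13.9 kcal/mol too low.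

That leaves the look of the saddle point, and we go through it bond by bond. Bond orders are Wiberg bond orders in the IAO basis and charges are IAO charges, at B3LYP-D3(BJ)/def2-SVP. Across the seam between the two molecules, partner A has given up 0.03 e of charge at the transition state, and partner B has taken up 0.03 e of charge at the transition state. C9 carries a charge of -0.37 e on C9 at the reactant end of the path and a charge of -0.41 e on C9 at the transition state. C8 shows a charge of -0.01 e on C8 at the reactant end of the path and a charge of 0.08 e on C8 at the transition state.

Among the bonds that form, the saddle point has C9-H5 with a bond order of 0.36, C8-C5 with a bond order of 0.35 and C3-C7 with a bond order of 0.65. The breaking bond stands with C5-H5 with a bond order of 0.57. Along the old double bonds we have C3-C8 with a bond order of 1.25 and C7-C9 with a bond order of 1.28.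

Each of these can be placed between its two ends. C9-H5 stands at 38% of its change in bond order, and C8-C5 stands at 37% of its change in bond order. C5-H5 stands at 39% of its change in bond order, and C3-C7 stands at 66% of its change in bond order. The four forming and breaking bonds have made 45% of their change in bond order on average. The blind forecast that the transition state would be late does not hold: the saddle point is central.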